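The forecaster could see the two drawn structures, the list of bonds that change, and the method and medium of the calculation; it could see no energy, no length and no bond order. The reactant is `C/[C:9](=[N:4]\N)[CH:1](C)[CH:3]=O` and the product is `C/[C:9]([N:4](N)[CH:3]=O)=[CH:1]/C`. In the reactant the formyl carbon C3 is bonded to C1, and C1 is bonded to C9, which holds a double bond to N4. In the product C3 is bonded to N4. Between the two pictures C3-N4 forms and C1-C3 breaks. C1-C9 rises to a double bond, and C9-N4 drops to a single bond. The four reacting atoms C1, C9, N4 and C3 make up a ring of four atoms at the transition state.

The forecaster pictured the step as a shift of the formyl group made in one motion. The forecaster reasoned that the lone pair on N4 would capture C3, and it reasoned that the carbonyl pi system could assist the transfer. It expected the small ring to be costly. The forecaster argued that C3 would have to be partly bonded to both C1 and N4 while its carbonyl pi bond was disturbed. The forecaster held that the old carbon-carbon sigma bond was a strong one. The methyl groups were expected to help by stabilising the developing alkene. From these reasons it guessed its barrier. For the geometry the forecaster expected both partial bonds to be long, and it expected the forming bond to be the somewhat shorter of the two. The forecaster thought that a stable formamide-type product would pull the geometry toward the reactant side, while it thought that the acyl transfer would still need considerable progress. Weighing the two, it guessed a central transition state.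

The geometry comes next. At the saddle point the calculation gives C3-N4 at 1.54 Å and C1-C3 at 1.96 Å at the transition state. How far each bond has changed needs a definition: bond orders are Wiberg bond orders in the IAO basis and charges are IAO charges, at B3LYP-D3(BJ)/def2-SVP on the data set's geometries. On that scale the calculation gives a bond order of 0.79 for C3-N4 at the transition state and a bond order of 0.51 for C1-C3. On how far each has come: C3-N4 has made 67% of its change in bond order, and C1-C3 has made 49% of its change in bond order. For the pair, the two forming and breaking bonds have made 58% of their change in bond order on average. The two bonds of the ring that only change order show a bond order of 1.20 for C1-C9 and a bond order of 1.53 for C9-N4. The charges give C3 with a charge of 0.23 e and C1 with a charge of -0.24 e.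

The remaining question is how high the saddle point stands, and here a convention is needed: barriers are counted from the reactant as the data set optimised it on its own; unless something else is named they are given in electronic energy, in the gas phase, at B3LYP-D3/TZVP. The energies are the RGD1 data set's own, at B3LYP-D3/TZVP; the set assigned the saddle point to this reaction with a trained classifier and reports no path followed from it at a DFT level; bond orders and charges are ours, at B3LYP-D3(BJ)/def2-SVP on the data set's geometries. The calculation gives a barrier of 41.8 kcal/mol in electronic energy at B3LYP-D3/TZVP in the gas phase (above the reactant as the data set optimised it on its own). Between the two sides it gives a reaction energy of -4.9 kcal/mol in electronic energy at B3LYP-D3/TZVP in the gas phase (between the molecules of the two sides, each as the data set optimised it on its own). For the back reaction it gives a reverse barrier of 46.6 kcal/mol in electronic energy at B3LYP-D3/TZVP in the gas phase (above the product as the data set optimised it on its own).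

The verdicts go item by item. On the height: the blind forecast of 36.0 kcal/mol for the barrier in electronic energy at B3LYP-D3/TZVP in the gas phase (above the reactant as the data set optimised it on its own) came out 5.8 kcal/mol too low. On the new bond: the blind forecast of 1.95 Å for C3-N4 at the transition state came out 0.41 Å too long. On the old bond: the forecast of 2.05 Å for C1-C3 came out 0.09 Å too long, which counts as a hit. On the look of the saddle point: the blind forecast that the transition state would be central holds: the transition state is central.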